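Which bonds form and break in this step, you ask? Start from the drawing: `[Pd:1]([CH2:6][CH2:4]c1c(cc(N)cc1)C(N[C@@H](c1cccc2c1cccc2)C)=O)(<-[P:5](C)(C)C)[Br:3]>>[PdH:1]<-1(<-[CH2:6]=[CH:4]1c1ccc(N)cc1C(N[C@H](C)c1c2ccccc2ccc1)=O)([Br:3])<-[P:5](C)(C)C`
In the drawing Pd1-H4 forms while C4-H4 breaks; C4 joins Pd1 as part of the bound alkene. Now read along the chain: C6 is a methylene carbon on the metal, and C4 carries H4 and a benzene ring. That ring bears an amide on the carbon next to C4 and an amino group across from C4, and the amide nitrogen leads to an ethyl group with a naphthalene ring on it. In kind, the step is a beta-hydride elimination at palladium. The figures below all concern the atoms around the metal, with the aromatic arm left aside. The source of the energies and geometries is OrbMol v2, which is a neural network potential. Now look at what else sits on the metal. At the start Pd1 carries trimethylphosphine and bromide. What does the drawing leave open? Is anything else touching the metal at the start? The drawing omits it, but at the start H4 and C4 are already held by Pd1, an agostic contact. And where do the groups stand around Pd1? At the start C6 stands across Pd1 from P5, at the end the former H4 from Br3, and no rearranged form was examined. Now walk the shape through the three points, and begin with the travelling hydrogen. C4-H4 is 1.20 Å at the start and 1.63 Å at the saddle point. Pd1-H4 passes from 1.56 Å at the saddle to 1.53 Å at the end. How does the carbon frame follow it? At the start Pd1-C4 is 2.30 Å, at the transition state 2.25 Å. C6-C4 is 1.49 Å at the start, 1.41 Å at the saddle and 1.36 Å at the end. At the start Pd1-C6 is 2.01 Å, at the saddle point 2.13 Å, at the end 2.27 Å. What angle does the hydrogen make with its old and new partners? The angle C4-H4-Pd1 is 90° at the transition state and 70° at the end. And what do the other ligands do meanwhile? At the transition state Pd1-P5 measures 2.29 Å; it is 2.36 Å at the start and 2.24 Å at the end. Pd1-Br3 passes from 2.45 Å through 2.50 Å in the transition structure to 2.55 Å. Before the energies, mark the frame around them. Just this step of the cycle was computed. Next comes the level behind the figures. OrbMol v2 was fitted to ωB97M-V/def2-TZVPD; a small network trained at that level on like steps corrected the electronic energies. With that in hand, set the reference. Values are gas-phase electronic energy, counted from the starting form. The path opens with a climb of 1.4 kcal/mol to the saddle point. The path began from a single initial conformer. And where does the step finish on the energy scale? The end lies 2.5 kcal/mol below the start. How firmly can you hold these figures? One barrier of the step, forward or back, is near the error of the method. Electronic energies include no zero-point energy, and a hydrogen moves in this step.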